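At the reactant end of the path, before any bond has started to change, there are two molecules on the page, and the drawing of the whole step lays out where their atoms go: `CCC[C:2]#[N+:4][S-:3].c1cc([C:1]#[CH:9])ccn1>>CCC[c:2]1[n:4][s:3][cH:9][c:1]1-c1ccncc1`. The step drawn here, read from left to right, is a 1,3-dipolar cycloaddition of a nitrile sulfide to an alkyne.

One partner is the nitrile sulfide `CCC[C:2]#[N+:4][S-:3]`. Read from the left, it has a propyl group, then C2, joined by a triple bond to N4, and N4 joined to S3. N4 carries the formal plus charge and S3 the formal minus charge. The working part of this molecule is thus a chain of three atoms, C2, N4 and S3, with carbon at one end and sulfur at the other.

The other partner is the alkyne `[CH:9]#[C:1]c1ccncc1`. Its triple bond runs between C1 and C9. C1 is bonded to a pyridine ring, at the ring carbon opposite the ring nitrogen. C9 is the terminal alkyne carbon and bears a hydrogen. The two alkyne carbons are therefore different as drawn: one carries the ring, the other carries a hydrogen.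

Now the ends of the chain meet the alkyne. C2 joins C1 and S3 joins C9: C2-C1 forms and S3-C9 forms, two new bonds in the same step. N4 gains no new neighbour and stays between C2 and S3. C2-N4 and C1-C9, both drawn as triple bonds on the left, are drawn as ring bonds on the right. The formal charges on N4 and S3 are gone from the drawing of the product.

That product is `CCC[c:2]1[n:4][s:3][cH:9][c:1]1-c1ccncc1`. It holds a five-membered ring of one sulfur, one nitrogen and three carbons. Walking round it by labels, C2 is bonded to N4, N4 to S3, S3 to C9, C9 to C1, and C1 back to C2. The propyl group stays on C2 and the pyridine ring stays on C1, so these two groups stand on neighbouring ring carbons. The hydrogen stays on C9, next to S3. Every atom of both molecules ends up in this one product.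

How far have C2-C1 and S3-C9 come when the path crosses its saddle point?

How far a bond has come means the share that it has made of its change in Wiberg bond order between the path's two ends; energies are electronic, at B3LYP-D3(BJ)/def2-SVP, in the gas phase, counted from the complex of the two partners. This step's barrier is 12.7 kcal/mol and its reaction energy -70.2 kcal/mol. At the saddle point C2-C1 measures 2.41 Å (bond order 0.20) and S3-C9 measures 2.51 Å (bond order 0.32). At the saddle point the two forming bonds have come 21% of their way on the mean; its class, 205 steps computed alike, has a median of 18%, with eight of ten from 16% to 20%: this step lies at the upper edge of that span, within a point of its end. These steps split at their median reaction energy, -75.4 kcal/mol: the more downhill half has its saddle points at a median of 17%, the other half at 19%: in this class the bonds have come less far at the saddle points of the more downhill steps; this step is of the less downhill half. The 87 classes computed alike, cut in three by their median reaction energies: in the most downhill third (-107.9 kcal/mol to -31.5 kcal/mol) the classes' saddle points lie at a median of 27%, in the middle third at 39%, in the third at the uphill end (-9.5 kcal/mol to +39.7 kcal/mol) at 51%; this step's class, at -75.4 kcal/mol, is of the first third; for related steps textbooks know this direction, the more downhill the earlier the saddle point, as the Hammond postulate. On a next step of this step's class allow for 2 points to either side of the class's median: eight of ten or more of its steps lie within that; less far the more downhill that next step is. With the geometries unchanged, a better level, ωB97M-V/def2-TZVP, gives this step a reaction energy of -78.2 kcal/mol. At ωB97M-V/def2-TZVP the median reaction energy for this step's class would be about -83 kcal/mol in place of -75.4 kcal/mol.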